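Question: what happens in the step `[CH:4]#[N+:7][O-:8].O=C1CCC[CH:9]=[C:1]1F>>O=C1CCC[C@H:9]2[O:8][N:7]=[CH:4][C@@:1]12F`, and how high is its barrier?

Start with the groups on the reacting atoms. In `[CH:4]#[N+:7][O-:8]`, a chain of three atoms, C4 carries one hydrogen and is bonded to N7, N7 bears a formal positive charge, and O8 at the other end bears a formal negative charge. In `O=C1CCC[CH:9]=[C:1]1F`, a six-membered ring holds a ketone, three methylene groups and one carbon-carbon double bond, C1-C9. C1 carries the fluorine and stands next to the carbonyl carbon. C9 carries one hydrogen and stands next to a ring methylene group.

The product `O=C1CCC[C@H:9]2[O:8][N:7]=[CH:4][C@@:1]12F` tells us what has to change. C4 is bonded to C1 there, and O8 is bonded to C9, so the ends of the three-atom chain have joined the two ends of the double bond. C4-C1 forms and O8-C9 forms in the same step, and at the saddle point the reacting atoms form a ring of five atoms: C4, N7, O8, C9 and C1. C1-C9 drops to a single bond and becomes the edge shared by the new ring and the old one. C4-N7, triple as drawn in the reactant, drops to a double bond, and C4 keeps its hydrogen. C1 now carries four groups: fluorine, the carbonyl carbon, C4 and C9. C9 carries its hydrogen, O8, C1 and the ring methylene group. The ketone and the methylene groups stand unchanged as drawn.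

How high is the barrier of this step? Each number in a solvent rests on single points at the gas-phase geometries, in electronic energy at B3LYP-D3(BJ)/def2-SVP, and is set against the gas phase; the barrier is counted from the complex of the two partners; up to 0.5 kcal/mol counts as about the same. The calculation gives this step a barrier of 18.8 kcal/mol in the gas phase. Acetonitrile lowers the barrier by 0.9 kcal/mol in the conductor-like model and lowers it by 1.3 kcal/mol in SMD. Toluene lowers the barrier by 0.4 kcal/mol in the conductor-like model and lowers it by 0.4 kcal/mol in SMD: both count as about the same as in the gas phase. Acetonitrile and toluene leave the barrier about where the other does, 0.5 kcal/mol apart, both in the conductor-like model. By charge is meant the IAO charge. The labelled atoms are C4, N7 and O8 of the nitrile oxide and C1 and C9 of the ring: at them C4-C1 and O8-C9 form, C1-C9 drops to a single bond, C4-N7 drops to a double bond, and N7-O8 is drawn single on both sides. Signs aside, the labelled atoms bear 0.27 e less charge at the transition state than at the reactant end of the path. In every 100 steps computed alike whose labelled atoms bear over 0.10 e less charge, signs aside, at the transition state, acetonitrile in the conductor-like model lowers the barrier in 31, raises it in 33 and leaves it about the same in 36: this step belongs to the 31 with the lower barrier; in SMD acetonitrile lowers this step's barrier.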